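`CC(=O)/[CH:3]=[N+:1](/C)[O-:7].c1coc([C:4]#[N:9])n1`

We have two bonds to make, C3-N9 and O7-C4, in the step on the board: `CC(=O)/[CH:3]=[N+:1](/C)[O-:7].c1coc([C:4]#[N:9])n1>>CC(=O)[C@@H:3]1[N:1](C)[O:7][C:4](c2ncco2)=[N:9]1`. C3-N1, a double bond on the left, drops to a single bond. N9-C4 is a triple bond on the left and a double bond on the right. N1 carries a positive formal charge and O7 a negative one; on the right, both charges are gone. C3 keeps its acetyl group, N1 its methyl group, and C4 its ring of five atoms, the one holding an oxygen and a nitrogen. The new ring also has five atoms: C3, N1, O7, C4 and N9.

The step drawn here, read from left to right, is a 1,3-dipolar cycloaddition of a nitrone to a nitrile.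

Now to the word barrier. One saddle point can be quoted as several numbers, all of them correct, and we need to say which one we mean. How high does this saddle point stand above the two partners? How far does that figure move when the geometries stay as they are and only the energy evaluation changes? And where does the path end?

We start by fixing a convention for the board. Barriers are counted from the separated molecules; unless something else is named they are given in electronic energy, in the gas phase, at ωB97M-V/def2-TZVP//B3LYP-D3(BJ)/def2-SVP. For our saddle point, the calculation gives a 13.4 kcal/mol barrier in electronic energy above the separated molecules at ωB97M-V/def2-TZVP//B3LYP-D3(BJ)/def2-SVP in the gas phase.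

Now we leave every structure where it is and change only the way the energy is evaluated. On the geometries optimised at B3LYP-D3(BJ)/def2-SVP, the saddle point's and those of the minima on both sides, the barrier in electronic energy above the separated molecules in the gas phase comes to 12.1 kcal/mol at B3LYP-D3(BJ)/def2-SVP, 16.2 kcal/mol at B3LYP-D3(BJ)/def2-TZVP, 11.0 kcal/mol at M06-2X/6-31G(d), 10.0 kcal/mol at PBE0-D3(BJ)/def2-SVP and 13.4 kcal/mol at ωB97M-V/def2-TZVP.

Next we hold three of these against the level that supplied the geometries. Which way does each one move, and by how much? On the top line of the board, set against B3LYP-D3(BJ)/def2-SVP, B3LYP-D3(BJ)/def2-TZVP//B3LYP-D3(BJ)/def2-SVP raises the barrier, counted from the separated molecules, by 4.1 kcal/mol, both in electronic energy in the gas phase. On the second line, set against B3LYP-D3(BJ)/def2-SVP, M06-2X/6-31G(d)//B3LYP-D3(BJ)/def2-SVP lowers the barrier, counted from the separated molecules, by 1.1 kcal/mol, both in electronic energy in the gas phase. And on the third line, set against B3LYP-D3(BJ)/def2-SVP, PBE0-D3(BJ)/def2-SVP//B3LYP-D3(BJ)/def2-SVP lowers the barrier, counted from the separated molecules, by 2.1 kcal/mol, both in electronic energy in the gas phase.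

That leaves the end of the path, the ring on the right of the board. The step has a reaction energy of -20.4 kcal/mol in electronic energy between the minima at the two ends of the path at ωB97M-V/def2-TZVP//B3LYP-D3(BJ)/def2-SVP in the gas phase. We also note a reaction energy of -14.1 kcal/mol in electronic energy between the minima at the two ends of the path at B3LYP-D3(BJ)/def2-SVP in the gas phase.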